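`C/[CH:1]=[O+:9]\[CH2-:7].C[C:8]#[C:4]Br`

Let us put the bonds on the board to start with. C1-C4 forms, and C7-C8 forms. Those are the two new carbon-carbon links, and nothing as drawn has to break outright.

Now the molecules. The three-atom partner is `C/[CH:1]=[O+:9]\[CH2-:7]`. Here C1 is a carbon bearing a methyl group and one hydrogen, drawn with a double bond to O9. O9 carries the formal positive charge, and on its other side stands C7, a methylene end with the formal negative charge. The other partner is `C[C:8]#[C:4]Br`, an alkyne in which C8 bears a methyl group and C4 bears the bromine. The product we are heading for is `C[C@H:1]1[O:9][CH2:7][C:8](C)=[C:4]1Br`. Going round it, we meet C1, O9, C7, C8 and C4, so a five-membered ring closes. In that ring the bromine-bearing carbon is joined to the methyl-bearing carbon of the first partner, and the methylene end is joined to the methyl-bearing alkyne carbon.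

Two further bonds change their character in the drawing. C1-O9 drops to a single bond. C4-C8, the triple bond of the alkyne, is left as the double bond of the ring.

What do we want to know? Where along the way does the transition state lie? How high is it? Do the two new bonds change side by side, or one after the other? And does the path run in a single sweep or in several parts?

We need conventions to talk about any of this. For the bookkeeping of the bonds, by bond order is meant the Wiberg bond order in the IAO basis. For the energies, energies are given in electronic energy at B3LYP-D3(BJ)/def2-SVP in the gas phase, unless something else is named, and a barrier is counted from the complex of the two partners.

We walk from the reactant end. On the shape of the walk as a whole, the path has a single stage. As to the top of the hill, the transition state comes at 16% of the stretch of the path in which the bonds change. Reading the same place through the bonds, judged by how far the bond changes have come, the transition state is early. The height of that top comes out as a barrier of 2.7 kcal/mol in electronic energy above the complex of the two partners at B3LYP-D3(BJ)/def2-SVP in the gas phase. On the same geometries, the second method returns a barrier of 3.0 kcal/mol in electronic energy above the complex of the two partners at ωB97M-V/def2-TZVP//B3LYP-D3(BJ)/def2-SVP in the gas phase.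

Which of the two new bonds has come further at that top? In the calculation, C1-C4 and C7-C8 are about equally far along at the transition state.

Let us now step just beyond the top and look at the two gaps between the partners, the one at the bromine-bearing carbon and the one at the methylene end. There, at 24% of the stretch of the path in which the bonds change the electronic energy at B3LYP-D3(BJ)/def2-SVP in the gas phase is 2.1 kcal/mol above the complex of the two partners, with C1-C4 at 2.50 Å (bond order 0.20), C7-C8 at 2.65 Å (0.19).

Where does each of the two bonds pass the midpoint of its own change? For the one, C1-C4 reaches half of its change at 46% of the stretch of the path in which the bonds change. For the other, C7-C8 reaches half of its change at 50% of that stretch.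

What remains is the product end of the stretch. The things to look at are again the two carbon-carbon distances, now within the ring, their bond orders, and the energy counted from the complex. We find that at 99% of the stretch of the path in which the bonds change the electronic energy at B3LYP-D3(BJ)/def2-SVP in the gas phase is 83.5 kcal/mol below the complex of the two partners, with C1-C4 at 1.57 Å (bond order 0.96), C7-C8 at 1.65 Å (0.92).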